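`C[C@@:7]12[C@H](C=O)[C@@H](C(F)(F)F)[C@@H:2]([CH:8]=[N:5]1)[N:4]=[N:1]2`

Bonds made and broken in this step run between the labelled atoms C7, N1, N4, C2, N5 and C8 of `C[C@@:7]12[C@H](C=O)[C@@H](C(F)(F)F)[C@@H:2]([CH:8]=[N:5]1)[N:4]=[N:1]2>>C[C:7]1=[N:5][CH:8]=[CH:2][C@H](C(F)(F)F)[C@H]1C=O.[N:4]#[N:1]`. As drawn, from left to right, this step is a retro-Diels-Alder loss of dinitrogen from the bicyclic adduct of an azine and an alkene.

The reactant, `C[C@@:7]12[N:5]=[CH:8][C@@H:2]([N:4]=[N:1]1)[C@H](C(F)(F)F)[C@H]2C=O`, has two bridgehead carbons, C7 and C2, tied to each other by three bridges of two atoms each. One bridge is the azo unit N1-N4, a nitrogen-nitrogen double bond as drawn, with N1 attached to C7 and N4 attached to C2. The second bridge is the imine unit C8-N5, with N5 attached to C7 and C8 attached to C2. The third bridge is a pair of saturated carbons, each holding one hydrogen: the carbon on C7 bears an aldehyde group and the carbon on C2 bears a trifluoromethyl group. Any two bridges make up a six-membered ring. At the bridgeheads, C7 bears a methyl group and has no hydrogen, while C2 bears one hydrogen. C8 also bears one hydrogen.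

Two bonds break: C7-N1 and N4-C2. No pair of atoms that stands apart in the reactant is joined in the products. Those two cuts free the azo bridge as dinitrogen, `[N:4]#[N:1]`, and N1-N4 rises to a triple bond.

What remains is `C[C:7]1=[N:5][CH:8]=[CH:2][C@H](C(F)(F)F)[C@H]1C=O`, a single six-membered ring of C7, N5, C8, C2 and the two saturated carbons. In this ring, C7-N5 rises to a double bond, C2-C8 rises to a double bond, and C8-N5 drops to a single bond. C7 now carries its methyl group on a carbon-nitrogen double bond, and C2 and C8 form a carbon-carbon double bond with one hydrogen on each. The carbon-carbon bond of the third bridge and both its groups stay as drawn.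

Counted from the reactant at its lowest located minimum; in this class one molecule passes through the saddle point; all at B3LYP-D3(BJ)/def2-SVP, geometries and harmonic frequencies too, as an ideal gas at 298.15 K and 1 atm. The Gibbs free energy of activation is the electronic barrier plus the changes in zero-point energy and thermal enthalpy, plus the entropy term, which is minus the temperature times the change in entropy. This reaction's barrier: 6.6 kcal/mol in electronic energy, 4.6 kcal/mol in free energy; the correction is -2.0 kcal/mol. The entropy term alone comes to -0.4 kcal/mol: a single molecule keeps its translation and nearly all its rotation on the way to the saddle point. Over 214 counted reactions of the class: a median of -2.2 kcal/mol, -2.4 kcal/mol to -1.9 kcal/mol for four in five; here it lies inside that range. For a further reaction of the class: its electronic barrier less 2.2 kcal/mol, margin 0.3 kcal/mol: enough in at least four of five counted reactions. Here: 4.4 kcal/mol with the median correction, 4.6 kcal/mol by the calculation: 0.2 kcal/mol apart, inside the margin.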